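`N#Cc1cccc(-c2ccc([C:6]3=[CH:3][C:5](=[O:1])[C:9](=[O:2])[O:7]3)cc2)c1`

Which bonds change, and between which labelled atoms, when the ring of the reactant below gives up C9 and O2?

As drawn, an aryl group sits on C6, a hydrogen on C3, and carbonyl oxygens on C5 and C9: `N#Cc1cccc(-c2ccc([C:6]3=[CH:3][C:5](=[O:1])[C:9](=[O:2])[O:7]3)cc2)c1>>N#Cc1cccc(-c2ccc([C:6]([CH:3]=[C:5]=[O:1])=[O:7])cc2)c1.[C-:9]#[O+:2]`. As drawn, from left to right, this step is a loss of carbon monoxide from a furan-2,3-dione to an alpha-oxoketene.

The reactant holds a five-membered ring of C6, C3, C5, C9 and O7, with O7 as its one ring oxygen. C3-C6 is the carbon-carbon double bond of that ring. C5 and C9 are adjacent carbonyl carbons, C5 with O1 and C9 with O2, and C9 also carries O7. The aryl group on C6 is a benzene ring joined at its para position to a second benzene ring, and that outer ring bears a cyano group meta to the link between the rings. None of these aryl atoms is labelled, and their bonds are drawn alike on both sides of the arrow.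

Two bonds break: O7-C9 and C9-C5. These are the two ring bonds at C9, so the ring opens and C9 departs with O2 as carbon monoxide, a separate molecule. C9-O2, drawn double in the reactant, is drawn triple in that molecule, with a formal negative charge on C9 and a formal positive charge on O2. In the other fragment, O7-C6 rises to a double bond, C5-C3 rises to a double bond, and C3-C6 drops to a single bond. C5-O1 is drawn double on both sides. The product is an open chain: C6 is now a ketone carbon bearing the aryl group, and C3, still with its hydrogen, belongs to a ketene unit with C5 and O1.

Geometries from B3LYP-D3(BJ)/def2-SVP; on them electronic energies in the gas phase, barriers from the reactant at its lowest located minimum. The barrier of this step: 29.1 kcal/mol at M06-2X/def2-TZVP; 27.9 kcal/mol at ωB97M-V/def2-TZVP; the move, -1.2 kcal/mol. In its class, 219 steps computed alike, the same change comes to -1.0 kcal/mol in the median and to between -1.5 kcal/mol and -0.4 kcal/mol in eight of ten: this step lies inside that span. A next step of this class computed alike: its barrier at M06-2X/def2-TZVP plus the class's median, give or take 0.6 kcal/mol, is what to expect at ωB97M-V/def2-TZVP: it held in eight of ten or more of these steps. For this step too the sum came within the allowance: 28.1 kcal/mol, 0.2 kcal/mol from its barrier at ωB97M-V/def2-TZVP.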